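Notes for later, straight off the drawing, `Cl[C:2]#[N+:1][O-:3].[CH2:6]=[O:8]>>Cl[C:2]1=[N:1][O:3][CH2:6][O:8]1`: a chlorine sits on C2, the oxygen O3 sits on N1, and C6 carries two hydrogens besides O8. As drawn, from left to right, this step is a 1,3-dipolar cycloaddition of a nitrile oxide to a carbonyl group. The partner `[O-:3][N+:1]#[C:2]Cl` is a chain of four atoms, chlorine, C2, N1, O3, with a triple bond between C2 and N1, a formal plus on N1 and a formal minus on O3. The partner `[CH2:6]=[O:8]` is formaldehyde, with a double bond between C6 and O8. The product `Cl[C:2]1=[N:1][O:3][CH2:6][O:8]1` is a neutral five-membered ring running C2, N1, O3, C6, O8 and back to C2. Two bonds form: C2-O8 puts the carbonyl oxygen on the chlorine-bearing carbon, and O3-C6 puts the negative oxygen on the carbonyl carbon. C2-N1, triple on the left, is a double bond on the right, O8-C6 drops to a single bond, and the formal charges on N1 and O3 are gone. C6 now has two oxygen neighbours. One set of geometries, optimised at B3LYP-D3(BJ)/def2-SVP, serves both levels; by reaction energy is meant the difference between the separate, relaxed molecules of the two sides; the comparison is of electronic energies in the gas phase. The reaction energy of this step is -49.1 kcal/mol at M06-2X/def2-TZVP, -50.9 kcal/mol at ωB97M-V/def2-TZVP: the reaction energy shifts by -1.8 kcal/mol. For this class (73 counted steps), the median shift is -2.1 kcal/mol and eight of ten fall between -2.7 kcal/mol and -1.2 kcal/mol; among those counted, this step lies inside that span. For a further step in this class, take 2.1 kcal/mol off the value at M06-2X/def2-TZVP, and the result estimates that step's reaction energy at ωB97M-V/def2-TZVP; 0.9 kcal/mol is the margin, as far as that span reaches from the median; that margin is on the change of level alone. On this step: -49.1 kcal/mol less 2.1 kcal/mol gives -51.2 kcal/mol, where ωB97M-V/def2-TZVP gives -50.9 kcal/mol, a gap of 0.3 kcal/mol, inside the margin.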